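How far can the median barrier of a class stand in for the barrier of one of its members? The rearrangement `N[N:5](N[CH:6]=[O:9])[CH:2]=O>>N[N:5]1N[CH:6]1[O:9][CH:2]=O` allows the question to be put in a definite form, and the drawings are the place to begin.

The reactant `N[N:5]([CH:2]=O)N[CH:6]=[O:9]` carries two formyl groups on a chain of three nitrogen atoms. N5 is the central nitrogen; it holds the formyl carbon C2 and is joined through the neighbouring nitrogen to the second formyl carbon C6, whose oxygen is O9. In the product `N[N:5]1N[CH:6]1[O:9][CH:2]=O` the formyl group of C2 sits on O9. Reading one drawing against the other, N5-C2 breaks, C2-O9 forms, and N5-C6 forms. With N5-C6 in place, N5, its neighbouring nitrogen and C6 make a three-membered ring in the drawn product. C6-O9 drops to a single bond. The reacting atoms N5, C6, O9 and C2 form a ring of four atoms at the transition state.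

What does this exchange cost? On conventions, energies are given in electronic energy at ωB97M-V/def2-TZVP//B3LYP-D3(BJ)/def2-SVP in the gas phase, unless something else is named, and a barrier is counted from the minimum at the reactant end of the path. For this rearrangement the calculation finds a barrier of 65.4 kcal/mol in electronic energy above the minimum at the reactant end of the path at ωB97M-V/def2-TZVP//B3LYP-D3(BJ)/def2-SVP in the gas phase. Across the path it yields a reaction energy of 30.2 kcal/mol in electronic energy between the minima at the two ends of the path at ωB97M-V/def2-TZVP//B3LYP-D3(BJ)/def2-SVP in the gas phase.

What ties this reaction to others, and over which reactions are the statistics counted? The members of the class share this much: N5-C6 and C2-O9 form, N5-C2 breaks, and C6-O9 changes its bond order, from one reactant molecule, in the RGD1 data set, computed anew at B3LYP-D3(BJ)/def2-SVP. Nothing else is shared by rule. The numbers of the class are counted over the 33 reactions of this class from the RGD1 data set that we have computed anew, each with a path of our own that joins its two ends. The anchor is a median barrier of the class of 67.8 kcal/mol in electronic energy above the minimum at the reactant end of the path. Toward the bottom of the distribution stands a 10th-percentile barrier of the class of 59.5 kcal/mol, and the corresponding energy balance is a median reaction energy of the class of 32.7 kcal/mol in electronic energy.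

How close does the card come when the present case is withheld from it? Here the class card's estimate of 68.2 kcal/mol for the barrier in electronic energy above the minimum at the reactant end of the path at ωB97M-V/def2-TZVP//B3LYP-D3(BJ)/def2-SVP in the gas phase, made without this reaction, came out 2.8 kcal/mol too high. For scale, the card carries a mean absolute error of 6.2 kcal/mol for the card's own estimate of the barrier in electronic energy (the median of the other members), each member left out in turn. The estimate is a statistic over other reactions and is no calculation of this one.

The same test can be put to the geometry of the saddle point. The card records a median N5-C6 length of 1.49 Å at the transition states of the class and a median C2-O9 length of 1.81 Å, together with a 90th-percentile N5-C2 length of 1.91 Å. The optimised saddle point of this reaction has 1.48 Å for N5-C6 and 1.83 Å for C2-O9 and 1.71 Å for N5-C2 at the transition state. For the ring-closing bond, the class card's estimate of 1.49 Å for N5-C6 at the transition state, made without this reaction, came out 0.01 Å too long. For the bond to oxygen, the class card's estimate of 1.81 Å for C2-O9 at the transition state, made without this reaction, came out 0.02 Å too short. For the breaking bond, the class card's estimate of 1.73 Å for N5-C2 at the transition state, made without this reaction, came out 0.02 Å too long.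

Lengths alone leave open how far the bonds have changed, and for that question bond orders are Wiberg bond orders in the IAO basis, at B3LYP-D3(BJ)/def2-SVP. By this count at the transition state, N5-C6 is further along than C2-O9, and at the transition state, N5-C2 is less advanced than N5-C6. As for the place of the saddle point along the path, the saddle point is central.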